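`[H]/[N:9]=[C:2]1\[CH:1]=[C:8]=[N:7][C:3]1=C`

Groups at the reacting atoms, as drawn: C2 carries an exocyclic imine nitrogen, N9, with its hydrogen; C3, next to it, carries an exocyclic methylene group; C1 carries one hydrogen; C8 carries nothing outside the ring. The step as drawn is `[H]/[N:9]=[C:2]1\[CH:1]=[C:8]=[N:7][C:3]1=C>>C=[C:3]1[C:8]([CH:1]=[C:2]=[NH:9])=[N:7]1`. The steps classed with this one are steps that start from one molecule, taken from two public data sets and computed anew; they share one pattern of bonds with it: a carbon-carbon bond forms, a carbon-carbon bond breaks, a carbon-carbon single bond becomes a double bond and a carbon-carbon double bond becomes a single bond. The sorting looks at the changing bonds and at which of them share an atom, at nothing beyond in the molecule; the members hold up to 10 non-hydrogen atoms. The reactant is a five-membered ring running C2, C1, C8, N7, C3 and back to C2. C1-C8 and N7-C8 are both drawn double, so C8 has two double bonds inside the ring, and C2-C3 is the single bond between the two carbons with the exocyclic groups. C3 and C8 are both bonded to N7 and share no bond in the reactant. C3-C8 forms and C2-C3 breaks, which opens the five-membered ring. In the same step C2-C1 rises to a double bond and C1-C8 drops to a single bond. At the saddle point four of the six labelled atoms form a ring. New in the product is a three-membered ring of C3, C8 and N7, where C3 now bears C8 in place of C2. Outside that ring C8 bears C1, and C2 now has two double bonds, to C1 and to N9, at the end of an open chain. Both barriers count from the minimum at the reactant end of the path, at B3LYP-D3(BJ)/def2-SVP, with geometries and harmonic frequencies of that level, as an ideal gas at 298.15 K and 1 atm; in this class one molecule passes through the saddle point. To the electronic barrier are added the changes in zero-point energy and thermal enthalpy and the entropy term, which is minus the temperature times the change in entropy. A correction of -2.3 kcal/mol leads from this step's barrier of 33.5 kcal/mol in electronic energy to 31.2 kcal/mol in free energy. The entropy term alone comes to -0.5 kcal/mol: a single molecule keeps its translation and nearly all its rotation on the way to the saddle point. Four in five of 812 counted steps of the class show a correction from -3.8 kcal/mol to -0.1 kcal/mol, median -2.1 kcal/mol; this step's correction lies inside that range. An estimate for a further step of the class: its electronic barrier with 2.1 kcal/mol taken off, give or take 2.0 kcal/mol; at least four counted steps in five bear that out. For this step the median correction gives 31.4 kcal/mol, the computed barrier 31.2 kcal/mol: a gap of 0.2 kcal/mol, inside the margin.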